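Exam question: in the reaction `O=C(Oc1ccccc1)[CH:6]=[CH2:4].C[C:1](=[O:10])[O:5][OH:7]>>O=C(Oc1ccccc1)[C@@H:6]1[CH2:4][O:7]1.C[C:1]([OH:10])=[O:5]`, which bonds change, in what sequence, and how high is the barrier?

Answer. On the alkene, C6 carries the ester group, whose single-bonded oxygen bears a phenyl ring, and C4 is a bare methylene end. On the peracid, O7 bears H7 and is joined to O5. O5 sits on C1, which also carries a methyl group and the carbonyl oxygen O10. Comparing the two sides as drawn, C4-O7 forms, C6-O7 forms and H7-O10 forms, while O7-H7 breaks and O7-O5 breaks. C4-C6 drops to a single bond. O5-C1 rises to a double bond, and C1-O10 drops to a single bond. As drawn, from left to right, this step is an epoxidation of an alkene by a peracid (the Prilezhaev reaction).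

From the structures alone one would expect O7 to reach C4 and C6 in one continuous event. The forecaster pictured a single transition state with no intermediate plateau, and it expected H7 to pass to O10 in that same event. The forecaster assumed that O7 would act as an electrophile. The ester group on C6 should draw electron density from the double bond, and that should slow the reaction. The forecaster expected a raised barrier from the poor nucleophilicity of the alkene. The less substituted carbon C4 should bind O7 ahead of C6, and the proton shift should lag behind. The forecaster reasoned that H7 would move only once O7 was attached to carbon. The forecaster argued that the deactivated alkene would push the transition state toward the product side. The forecaster concluded that the transition state would be central.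

Now the calculation. Unless something else is named, an energy here is an electronic energy at B3LYP-D3(BJ)/def2-SVP in the gas phase and a barrier is counted from the complex of the two partners. Bond orders are Wiberg bond orders in the IAO basis. The atom to watch is O7, with its contacts to C4, C6 and H7. 4% of the way along the stretch of the path in which the bonds change, the electronic energy at B3LYP-D3(BJ)/def2-SVP in the gas phase lies 11.9 kcal/mol above the complex of the two partners; C4-O7 measures 2.25 Å (bond order 0.08), C6-O7 measures 2.53 Å (0.05), H7-O10 measures 1.71 Å (0.10), O7-H7 measures 1.00 Å (0.74), O7-O5 measures 1.48 Å (0.91).

Where does the transition state lie? 39% of the stretch of the path in which the bonds change lies before the transition state. How high does it stand? The calculation gives a barrier that comes to 34.1 kcal/mol above the complex of the two partners, in electronic energy at ωB97M-V/def2-TZVP//B3LYP-D3(BJ)/def2-SVP in the gas phase. Beside it stands a barrier that comes to 23.5 kcal/mol above the complex of the two partners, in electronic energy at B3LYP-D3(BJ)/def2-SVP in the gas phase. The blind forecast of 25.0 kcal/mol for the barrier in electronic energy above the complex of the two partners at B3LYP-D3(BJ)/def2-SVP in the gas phase came out 1.5 kcal/mol too high, which counts as a hit. How far have the bonds come at that point? The blind forecast that the transition state would be central does not hold: early or late is judged here by the bond orders: on average the several forming and breaking bonds have come 29% of their way at the transition state (early under 40%, late over 60%), which makes it early; the place on the way, in per cent of the stretch, is a second measure.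

Do the bonds change together or one after the other? Along the path C4-O7 and O7-O5 change together, and along the path H7-O10 and O7-H7 change together. Along the path C6-O7 lags behind C4-O7. C4-O7 reaches half of its change at 41% of the stretch of the path in which the bonds change, and H7-O10 reaches half of its change at 79% of that stretch. As to the sequence at C4 and H7, the blind forecast that C4-O7 would change before H7-O10 along the path holds: along the path C4-O7 changes before H7-O10. The forecast that the path would run in one stage holds: the path runs in one stage.

Then comes O7 again, with C4, C6 and H7. 99% of the way along the stretch of the path in which the bonds change, the electronic energy at B3LYP-D3(BJ)/def2-SVP in the gas phase lies 22.0 kcal/mol below the complex of the two partners; C4-O7 measures 1.41 Å (bond order 0.96), C6-O7 measures 1.71 Å (0.80), H7-O10 measures 1.00 Å (0.71), O7-H7 measures 1.63 Å (0.14), O7-O5 measures 2.31 Å (0.03). The point at 99% of that stretch is not the path's end: its energy stands 28.4 kcal/mol above the minimum at the product end of the path. The step has a reaction energy that comes to -50.4 kcal/mol between the minima at the two ends of the path, in electronic energy at B3LYP-D3(BJ)/def2-SVP in the gas phase.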